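At the reactant end of the path no bond has started to change, and there are still two molecules: `CN(C)C(=O)[CH:3]=[N+:1]=[N-:2].CC(=O)[C:8]#[CH:5]>>CC(=O)[C:8]1=[CH:5][C@@H:3](C(=O)N(C)C)[N:1]=[N:2]1`. The step drawn here, read from left to right, is a 1,3-dipolar cycloaddition of a diazo compound to an alkyne.

Take the diazo compound. Its three reacting atoms run in a chain: C3, N1, N2. C3 is the diazo carbon. It carries one hydrogen and the dimethylamide group, attached through the amide carbonyl carbon. N1, in the middle, carries the formal plus charge. N2, at the end of the chain, carries the formal minus charge and has nothing else attached. C3-N1 and N1-N2 are both drawn as double bonds.

Now the alkyne. It is a small ketone with a triple bond, C5-C8. C5 is the end carbon of the alkyne and carries one hydrogen. C8 carries the acetyl group, so the ketone carbonyl carbon is directly bonded to the triple bond. Each molecule therefore brings a carbonyl group directly bonded to a reacting carbon: the amide on C3, the ketone on C8.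

Next, the bonds. C3-C5 forms, joining the diazo carbon to the hydrogen-bearing end of the alkyne. N2-C8 forms, joining the end nitrogen to the carbon with the acetyl group. Those are the two new bonds, and no bond breaks outright. C3-N1 drops to a single bond. C5-C8 drops from a triple bond to a double bond. N1-N2 is drawn as a double bond on both sides of the arrow.

The product is a five-membered ring. Walking round it from C3, the atoms are N1, N2, C8 and C5, and then C3 again. The ring holds two double bonds, N1-N2 and C5-C8. C3 keeps its hydrogen and the dimethylamide group, and with four different groups on it, it is a stereocentre, drawn as one configuration. C8 keeps the acetyl group, and C5 keeps its hydrogen.

At the saddle point the reacting atoms form a ring of five atoms. How far have C3-C5 and N2-C8 come there, and where does this step stand among its like?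

How far a bond has come means the share that it has made of its change in Wiberg bond order between the path's two ends; energies are electronic, at B3LYP-D3(BJ)/def2-SVP, in the gas phase, counted from the complex of the two partners. 17.3 kcal/mol up to the saddle point, -43.3 kcal/mol from end to end of the path. The saddle point has C3-C5 at 2.07 Å (bond order 0.39) and N2-C8 at 2.53 Å (bond order 0.18). At the saddle point the two forming bonds have come 27% of their way on the mean; its class, 233 steps computed alike, has a median of 27%, with eight of ten from 23% to 30%: this step lies inside that span. These steps split at their median reaction energy, -44.0 kcal/mol: the more downhill half has its saddle points at a median of 25%, the other half at 28%: in this class the bonds have come less far at the saddle points of the more downhill steps; this step is of the less downhill half. Three classes, computed alike and ordered by their median reaction energies, each with that median and, behind it, the median of how far the bonds have come at its saddle points: this step's own class, 233 steps: -44.0 kcal/mol, 27%; 120 steps of the kind a propargyl Claisen-type [3,3]-sigmatropic rearrangement to an allene: -24.9 kcal/mol, 38%; 158 steps of the kind a loss of carbon monoxide from a furan-2,3-dione to an alpha-oxoketene: +18.8 kcal/mol, 69%. Eight of ten or more of the steps of this step's class keep within 4 points of its median; allow for as much on a next step of the class; less far the more downhill that next step is.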